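For the hydrogen shift `C[CH-:1]/[O+]=[C:9](/O)[CH3:4]>>C[CH2:1]O[C:9](O)=[CH2:4]`, how high is the barrier above the reactant, and what are the lengths of C1-H4 and C4-H4 at the transition state? The answer is wanted in the following convention. The RGD1 data set reports no path followed from this saddle point at a DFT level; it assigned the saddle point to this reaction with a trained classifier. The saddle point and the energies are the set's: electronic energies at B3LYP-D3/TZVP in the gas phase, each side as the set optimised it. Ours, at B3LYP-D3(BJ)/def2-SVP on the set's geometries, are the bond orders (Wiberg, IAO basis) and the IAO charges.

Read the structures as drawn. In the reactant `C[CH-:1]/[O+]=[C:9](/O)[CH3:4]`, C1 is a carbon with a formal negative charge, bonded to a methyl group and to an oxygen with a formal positive charge. That oxygen is double-bonded to C9, and C9 carries a hydroxyl group and the methyl carbon C4, which holds H4. In the product `C[CH2:1]O[C:9](O)=[CH2:4]`, the former H4 sits on C1, the oxygen between C1 and C9 is neutral with two single bonds, and C4 is a terminal methylene carbon. Comparing the two pictures, C1-H4 forms, C4-H4 breaks, and C9-C4 rises to a double bond. The reacting atoms C1, the oxygen, C9, C4 and H4 form a ring of five atoms at the transition state.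

Where does H4 stand between its two carbons at the saddle point? The optimised structure has C1-H4 at 1.72 Å and C4-H4 at 1.26 Å at the transition state. How much of each bond is there? The bond orders come out as a C1-H4 bond order of 0.31 and a C4-H4 bond order of 0.62. What share of the whole change is that? The bond orders say that on average the two forming and breaking bonds stand at 33% of their change in bond order. What kind of transition state is it? In the calculation, this is an early transition state.

How high is the climb? The calculation gives a barrier above the reactant that comes to 6.2 kcal/mol. What does the step yield in energy? The computed result is a reaction energy of -50.7 kcal/mol. For the way back, the energies show a reverse barrier above the product that comes to 56.9 kcal/mol.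

Answer: a barrier of 6.2 kcal/mol above the reactant at B3LYP-D3/TZVP; C1-H4 at 1.72 Å and C4-H4 at 1.26 Å at the transition state.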